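`CC(=O)OC[N+:10](=[CH2:9])[CH-:8][C:5](C)=[C:3](C)[CH3:7]>>CC(=O)OC[N:10]([CH3:9])/[CH:8]=[C:5](/C)[C:3](C)=[CH2:7]`

`COC(=O)C[N+:10](=[CH2:9])[CH-:8][C:5](C)=[C:3](C)[CH3:7]>>COC(=O)C[N:10]([CH3:9])/[CH:8]=[C:5](/C)[C:3](C)=[CH2:7]`

Each of the two reactions drawn here, read from left to right, is a [1,6] shift of hydrogen from a methyl group, cis to the dipole on the far carbon of the vinyl group, to the methylene end of a vinyl azomethine ylide, giving an N-methyl-1-aminodiene.

The single change between the two structures is the group on N10. In the acetoxymethyl member a methylene carbon joins N10 to the oxygen of an acetate ester; in the (methoxycarbonyl)methyl member a methylene carbon joins N10 to the carbonyl carbon of a methyl ester. The rest of the two starting molecules is identical. N10 bears the positive charge and is double-bonded to the methylene carbon C9. It is also bonded to C8, which bears the negative charge. C8 is bonded to C5, and C5 carries a methyl group and is double-bonded to C3. C3 carries a methyl group of its own and the methyl carbon C7, which holds H7. In both reactions H7-C9 forms and H7-C7 breaks. As drawn, C7-C3 and C5-C8 each rise to a double bond, while C3-C5 and N10-C9 each drop to a single bond. The varied group sits directly on N10, an atom of the N10-C9 bond, and one atom away from C9, the carbon that receives H7. Each product has a methyl group on N10, made of C9 and H7, and a diene running through C8, C5, C3 and C7, with N10 on C8 and the varied group in its original place.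

Which barrier is the lower is said only for gaps over 1.0 kcal/mol; the barriers are given at B3LYP-D3(BJ)/def2-SVP, in the gas phase, all of them; both members' barriers are counted from the reactant at its lowest located minimum; no structure is optimised anew for the other kind of energy: geometries and harmonic frequencies are those of B3LYP-D3(BJ)/def2-SVP; a free energy here means 298.15 K and an ideal gas at 1 atm for every molecule.

In electronic energy one finds a barrier of 2.0 kcal/mol for the acetoxymethyl member and of 3.1 kcal/mol for the (methoxycarbonyl)methyl member: the two lie 1.1 kcal/mol apart, and the acetoxymethyl member has the lower barrier.

For the acetoxymethyl member the barrier in free energy is 1.6 kcal/mol, for the (methoxycarbonyl)methyl member it is 2.5 kcal/mol: 0.9 kcal/mol apart, and so too close to call.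

The barriers move by -0.4 kcal/mol for the acetoxymethyl member and by -0.6 kcal/mol for the (methoxycarbonyl)methyl member between electronic energy and free energy; the gap between the two, counted as the (methoxycarbonyl)methyl member's barrier less the acetoxymethyl member's, changes from +1.1 kcal/mol to +0.9 kcal/mol, by 0.2 kcal/mol.

Among 41 counted pairs that 49 reactions of the class form, the same change of the kind of energy moves a barrier by 0.5 kcal/mol in the median and a pair's gap by 0.4 kcal/mol, sizes without sign; eight of ten gaps move by 1.0 kcal/mol or less; among the 23 pairs with a called gap in electronic energy the order is the same in free energy for 17, the other way round for none and too close to call for 6; this pair is among those counted.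

With a further pair of the class in view, what the gap is in electronic energy serves as the estimate in free energy, and eight of ten stay within 1.0 kcal/mol of that; a single barrier moves further, though by less than twice as much: 0.5 kcal/mol in the median against 0.4 kcal/mol; none of these numbers says how accurate the harmonic treatment is.

This pair's own move of the gap, 0.2 kcal/mol, lies within the 1.0 kcal/mol that covers eight cases of ten; the pair's order, called in electronic energy, comes too close to call in free energy.

How often such an estimate holds was counted on some computed cases of the class; for further cases it may hold less often.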